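Two bonds have to be made in `O=c1o[cH:2][c:7](C(F)(F)F)[cH:3][cH:9]1.C[C:8]#[C:1]C(F)(F)F>>C[C:8]1=[C:1](C(F)(F)F)[C@@H:9]2C(=O)O[C@H:2]1[C:7](C(F)(F)F)=[CH:3]2`: C9-C1 and C2-C8, and no bond is drawn as breaking. As drawn, from left to right, this step is a Diels-Alder reaction of a 2-pyrone with an alkyne. The drawing shows what else changes. C3-C7 rises to a double bond. C9-C3 drops to a single bond, and C7-C2 drops to a single bond. C1-C8, drawn triple on the left, is drawn double on the right.

How high is the saddle point between the two ends, and what does one number for it say? What follows is electronic energy at ωB97M-V/def2-TZVP on geometries from B3LYP-D3(BJ)/def2-SVP in the gas phase wherever nothing else is named, with each barrier counted from the separated molecules. On that footing the calculation finds a barrier of 21.9 kcal/mol in electronic energy above the separated molecules at ωB97M-V/def2-TZVP//B3LYP-D3(BJ)/def2-SVP in the gas phase.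

What becomes of that number when the kind of energy changes? The first correction gives a barrier of 22.8 kcal/mol in electronic energy with zero-point energy above the separated molecules at ωB97M-V/def2-TZVP//B3LYP-D3(BJ)/def2-SVP in the gas phase. The enthalpy of activation is the heat that must go in, at constant pressure, to carry the starting molecules up to the saddle point. The next correction brings a barrier of 22.3 kcal/mol in enthalpy above the separated molecules at ωB97M-V/def2-TZVP//B3LYP-D3(BJ)/def2-SVP in the gas phase. Free energy then enters, with a barrier of 36.9 kcal/mol in free energy (harmonic, 1 atm) above the separated molecules at ωB97M-V/def2-TZVP//B3LYP-D3(BJ)/def2-SVP in the gas phase. The treatment of the low modes gives a barrier of 37.1 kcal/mol in free energy (low modes after Grimme, 1 atm) above the separated molecules at ωB97M-V/def2-TZVP//B3LYP-D3(BJ)/def2-SVP in the gas phase. The standard state comes last, with a barrier of 35.0 kcal/mol in free energy (harmonic, 1 M) above the separated molecules at ωB97M-V/def2-TZVP//B3LYP-D3(BJ)/def2-SVP in the gas phase. Its counterpart for the low modes is a barrier of 35.2 kcal/mol in free energy (low modes after Grimme, 1 M) above the separated molecules at ωB97M-V/def2-TZVP//B3LYP-D3(BJ)/def2-SVP in the gas phase.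

What happens when the geometries stay and the level of theory changes? Side by side, the barrier in electronic energy above the separated molecules in the gas phase, always with the saddle point and the minima on both sides as optimised at B3LYP-D3(BJ)/def2-SVP, comes to 16.7 kcal/mol at B3LYP-D3(BJ)/def2-SVP, 21.8 kcal/mol at B3LYP-D3(BJ)/def2-TZVP, 22.8 kcal/mol at M06-2X/def2-TZVP, 22.9 kcal/mol at ωB97X-D/6-311+G(d,p) and 21.9 kcal/mol at ωB97M-V/def2-TZVP. Each level can also be held against the geometry's own. Set against B3LYP-D3(BJ)/def2-SVP, B3LYP-D3(BJ)/def2-TZVP//B3LYP-D3(BJ)/def2-SVP raises the barrier, counted from the separated molecules, by 5.1 kcal/mol, both in electronic energy in the gas phase. In the same way, set against B3LYP-D3(BJ)/def2-SVP, M06-2X/def2-TZVP//B3LYP-D3(BJ)/def2-SVP raises the barrier, counted from the separated molecules, by 6.1 kcal/mol, both in electronic energy in the gas phase. Likewise, set against B3LYP-D3(BJ)/def2-SVP, ωB97X-D/6-311+G(d,p)//B3LYP-D3(BJ)/def2-SVP raises the barrier, counted from the separated molecules, by 6.2 kcal/mol, both in electronic energy in the gas phase.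

How far does a continuum around the molecules move the barrier? In the calculation, going from the gas phase to a conductor-like polarizable continuum model of acetonitrile at B3LYP-D3(BJ)/def2-SVP, in electronic energy, moves the barrier, counted from the separated molecules, by 0.8 kcal/mol, which counts as about the same. The second model of that medium tells its own tale: going from the gas phase to the SMD (solvation model based on density) continuum model of acetonitrile at B3LYP-D3(BJ)/def2-SVP, in electronic energy, moves the barrier, counted from the separated molecules, by 0.6 kcal/mol, which counts as about the same. For the other medium, going from the gas phase to a conductor-like polarizable continuum model of toluene at B3LYP-D3(BJ)/def2-SVP, in electronic energy, moves the barrier, counted from the separated molecules, by 0.5 kcal/mol, which counts as about the same.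

Where does the step lead?

The step carries a -33.6 kcal/mol reaction energy in electronic energy between the minima at the two ends of the path at B3LYP-D3(BJ)/def2-SVP in the gas phase. It also shows a -37.8 kcal/mol reaction energy in electronic energy between the minima at the two ends of the path at ωB97M-V/def2-TZVP//B3LYP-D3(BJ)/def2-SVP in the gas phase.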